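`CC(=O)[N-:5][N+:4](C)=[CH2:1].C/[CH:9]=[CH:7]\OC(F)(F)F`

Dipole side first: N5 carries an acetyl group and a formal negative charge, N4 carries a methyl and a formal positive charge, and C1 is a bare methylene end. On the alkene, C9 bears a methyl and C7 bears a trifluoromethoxy group, and the two groups stand cis across the double bond. The step as drawn: `CC(=O)[N-:5][N+:4](C)=[CH2:1].C/[CH:9]=[CH:7]\OC(F)(F)F>>CC(=O)[N:5]1[N:4](C)[CH2:1][C@H:7](OC(F)(F)F)[C@@H:9]1C`.

The step drawn here, read from left to right, is a 1,3-dipolar cycloaddition of an azomethine imine to an alkene.

Reading the drawing, C1-C7 forms and N5-C9 forms. C1-N4 drops to a single bond, and C7-C9 drops to a single bond. The product is a five-membered ring holding both nitrogens.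

What should this cost and release? From the structures the forecaster reasoned that trading two pi bonds for two sigma bonds should make the step clearly downhill. It reasoned that the acetyl group on N5 should stabilize the dipole, and that this should trim the energy released. The forecaster argued that N5 would lose some amide conjugation on turning pyramidal, and that this would cost a little more. The forecaster judged that the trifluoromethyl group would weaken the donor power of the oxygen on C7, so that the alkene would be only modestly activated. It reasoned that the distortion of both partners and the lost amide conjugation would set the barrier.

Now the numbers: the level is ωB97M-V/def2-TZVP//B3LYP-D3(BJ)/def2-SVP in the gas phase, the energies are given in electronic energy and a barrier is counted from the separated molecules, unless something else is named. For the exo transition state the calculation finds a 13.5 kcal/mol barrier at ωB97M-V/def2-TZVP//B3LYP-D3(BJ)/def2-SVP in the gas phase, in electronic energy, above the separated molecules. On that climb, the blind forecast of 15.0 kcal/mol for the barrier in electronic energy above the separated molecules at ωB97M-V/def2-TZVP//B3LYP-D3(BJ)/def2-SVP in the gas phase was 1.5 kcal/mol too high, which counts as a hit.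

Same saddle point, other kinds of energy. The next kind brings a 14.6 kcal/mol barrier at ωB97M-V/def2-TZVP//B3LYP-D3(BJ)/def2-SVP in the gas phase, in electronic energy with zero-point energy, above the separated molecules. Beside it stands a 14.1 kcal/mol barrier at ωB97M-V/def2-TZVP//B3LYP-D3(BJ)/def2-SVP in the gas phase, in enthalpy, above the separated molecules.

The free energy of activation is the Gibbs free energy of the transition state minus that of the starting species, at a given temperature and standard state.

The calculation then has a 28.5 kcal/mol barrier at ωB97M-V/def2-TZVP//B3LYP-D3(BJ)/def2-SVP in the gas phase, in free energy (harmonic, 1 atm), above the separated molecules. Swapping the treatment of the low modes gives a 28.9 kcal/mol barrier at ωB97M-V/def2-TZVP//B3LYP-D3(BJ)/def2-SVP in the gas phase, in free energy (low modes after Grimme, 1 atm), above the separated molecules. Moving the standard state brings us to a 26.6 kcal/mol barrier at ωB97M-V/def2-TZVP//B3LYP-D3(BJ)/def2-SVP in the gas phase, in free energy (harmonic, 1 M), above the separated molecules. With both swaps in place the figure is a 27.0 kcal/mol barrier at ωB97M-V/def2-TZVP//B3LYP-D3(BJ)/def2-SVP in the gas phase, in free energy (low modes after Grimme, 1 M), above the separated molecules.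

Next question: where does the count start? The two partners can also sit together in a complex, and that minimum is a starting point of its own. From there the climb comes out as a 15.6 kcal/mol barrier at ωB97M-V/def2-TZVP//B3LYP-D3(BJ)/def2-SVP in the gas phase, in electronic energy, above the complex of the two partners. Its free-energy counterpart is a 19.4 kcal/mol barrier at ωB97M-V/def2-TZVP//B3LYP-D3(BJ)/def2-SVP in the gas phase, in free energy (harmonic, 1 M), above the complex of the two partners.

The distance between the two zeros has a number of its own. Counted from the complex of the two partners the barrier in electronic energy at B3LYP-D3(BJ)/def2-SVP in the gas phase is 4.7 kcal/mol higher than counted from the separated molecules. Keep basis-set superposition in mind: with a double-zeta basis, partners that sit close use each other's basis functions, so the complex and the saddle point both come out a few kcal/mol too low relative to the separated molecules.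

Now the end of the path. The step ends with a -41.4 kcal/mol reaction energy at ωB97M-V/def2-TZVP//B3LYP-D3(BJ)/def2-SVP in the gas phase, in electronic energy, between the minima at the two ends of the path. The second count has a -46.8 kcal/mol reaction energy at ωB97M-V/def2-TZVP//B3LYP-D3(BJ)/def2-SVP in the gas phase, in electronic energy, between the separate, relaxed molecules of the two sides. The blind forecast of -36.0 kcal/mol for the reaction energy in electronic energy between the separate, relaxed molecules of the two sides at ωB97M-V/def2-TZVP//B3LYP-D3(BJ)/def2-SVP in the gas phase was 10.8 kcal/mol too high.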